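`N[C:5]1=[C:9](N)[CH:8]([C:7](=O)O)[C-:6]=[NH+:1]1`

Let us start with the bonds. C7-C6 forms and C7-C8 breaks, and that is the whole of the making and breaking in this step. C7 is the carbon of the carboxylic acid group, so what we are drawing is that group walking from one ring carbon to its neighbour.

Here is the starting structure with its labels, `N[C:5]1=[C:9](N)[CH:8]([C:7](=O)O)[C-:6]=[NH+:1]1`. We have a five-membered ring. N1 carries a hydrogen and a formal positive charge, C6 next to it carries no hydrogen and a formal negative charge, and C8 holds both a hydrogen and the acid group. C5 and C9 each bear an amino group. On the other side of the arrow we draw `N[c:5]1[c:9](N)[cH:8][c:6]([C:7](=O)O)[nH:1]1`, where the acid group stands on C6, C8 keeps its hydrogen, and the formal charges are gone.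

At the saddle point the reacting atoms C6, C7 and C8 form a ring of three atoms, with C7 bridging the two ring carbons it moves between.

Now we need an energy, and with it a convention. Let us write it in the corner of the board: what follows is electronic energy at B3LYP-D3(BJ)/def2-SVP in the gas phase wherever nothing else is named, with each barrier counted from the minimum at the reactant end of the path.

How high is the climb for the migrating group, and how much does that number move when we keep the structures and change the level? And what does the dispersion term do to it?

For the climb itself, with the saddle point and the minima on both sides kept as optimised at B3LYP-D3(BJ)/def2-SVP, the barrier in electronic energy above the minimum at the reactant end of the path in the gas phase comes to 15.4 kcal/mol at B3LYP-D3(BJ)/def2-SVP, 15.1 kcal/mol at B3LYP/def2-SVP, 15.4 kcal/mol at M06-2X/def2-TZVP and 16.7 kcal/mol at ωB97M-V/def2-TZVP.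

The reaction energies get their own corner. At the geometry's own level we write down a reaction energy of -59.8 kcal/mol in electronic energy between the minima at the two ends of the path at B3LYP-D3(BJ)/def2-SVP in the gas phase. Beside it goes a reaction energy of -60.6 kcal/mol in electronic energy between the minima at the two ends of the path at B3LYP/def2-SVP//B3LYP-D3(BJ)/def2-SVP in the gas phase. Next comes a reaction energy of -57.0 kcal/mol in electronic energy between the minima at the two ends of the path at M06-2X/def2-TZVP//B3LYP-D3(BJ)/def2-SVP in the gas phase. The last entry in this corner is a reaction energy of -54.0 kcal/mol in electronic energy between the minima at the two ends of the path at ωB97M-V/def2-TZVP//B3LYP-D3(BJ)/def2-SVP in the gas phase.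

Back to the barrier, and to the shifts against the level of the geometries, in the same order. On the dispersion term, at B3LYP-D3(BJ)/def2-SVP, in electronic energy, the D3(BJ) dispersion term moves the barrier, counted from the minimum at the reactant end of the path, by 0.2 kcal/mol, which counts as about the same. Going on along the row, in electronic energy in the gas phase, the change from B3LYP-D3(BJ)/def2-SVP to M06-2X/def2-TZVP//B3LYP-D3(BJ)/def2-SVP moves the barrier, counted from the minimum at the reactant end of the path, by 0.1 kcal/mol, which counts as about the same. And for the final level on our board, in electronic energy in the gas phase, the change from B3LYP-D3(BJ)/def2-SVP to ωB97M-V/def2-TZVP//B3LYP-D3(BJ)/def2-SVP raises the barrier, counted from the minimum at the reactant end of the path, by 1.3 kcal/mol.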